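`C[Si](C)(C)C[C:8]1=[CH:2][C@H:6]2O[C@@H:1]1[CH:4]=[CH:5]2>>C[Si](C)(C)C[C:8]#[CH:2].o1[cH:6][cH:5][cH:4][cH:1]1`

`Fc1cc(F)cc([C:8]2=[CH:2][C@@H:6]3O[C@H:1]2[CH:4]=[CH:5]3)c1>>Fc1cc(F)cc([C:8]#[CH:2])c1.o1[cH:6][cH:5][cH:4][cH:1]1`

Taken from left to right as drawn, the one reaction is a retro-Diels-Alder loss of an alkyne from a 7-oxanorbornadiene to a furan and so is the other.

The single change between the two structures lies at C8: the (trimethylsilyl)methyl member carries a (trimethylsilyl)methyl group on that atom, the 3,5-difluorophenyl member a 3,5-difluorophenyl group. On the left-hand side of each reaction stands one bicyclic molecule, a ring of six carbon atoms bridged by one oxygen atom. In it the oxygen links C1 and C6, C8 is double-bonded to C2, and C4 is double-bonded to C5. On the right-hand side stand two molecules: an alkyne, which holds C8 and C2, and furan, which holds C1, C4, C5, C6 and the oxygen. The same bonds change in both reactions. C6-C2 and C1-C8 break. C8-C2 rises to a triple bond. C6-C5 and C4-C1 each rise to a double bond, and C5-C4 drops to a single bond. The changed group is bonded to C8 on both sides, directly on an atom whose bonds change. On the left-hand side, C1 and C2 stand next to that atom. In the (trimethylsilyl)methyl member the atom bonded to C8 is a methylene carbon, and the silicon stands one atom further off. In the 3,5-difluorophenyl member the atom bonded to C8 is a carbon of the phenyl ring, and the two fluorine atoms stand further off on that ring.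

Both reaction energies are defined alike: the difference between the separate, relaxed molecules of the two sides, with the left-hand side subtracted; two reaction energies within 1.0 kcal/mol of each other are too close to call; otherwise the more negative one is named as the lower; the structures of reactants and products were optimised once, at B3LYP-D3(BJ)/def2-SVP, and their harmonic frequencies come from that level too; the reaction energies compared come from the single level B3LYP-D3(BJ)/def2-SVP, for the gas phase; in the free energies the temperature is 298.15 K and each molecule is an ideal gas at 1 atm; one molecule ends as two in both reactions: translation and rotation are gained at the cost of vibration, a gain of entropy that the free energy counts and the electronic energy does not.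

In electronic energy, 11.1 kcal/mol is computed as the reaction energy of the (trimethylsilyl)methyl member, 13.0 kcal/mol as that of the 3,5-difluorophenyl member; the two differ by 1.9 kcal/mol, with the (trimethylsilyl)methyl member the lower.

In free energy the (trimethylsilyl)methyl member shows a reaction energy of -6.0 kcal/mol, the 3,5-difluorophenyl member one of -2.9 kcal/mol: the (trimethylsilyl)methyl member is lower in reaction energy by 3.1 kcal/mol.

The difference, the 3,5-difluorophenyl member's reaction energy less the (trimethylsilyl)methyl member's, is itself a reaction energy: that of a formal exchange, the 3,5-difluorophenyl member's reaction run forwards and the (trimethylsilyl)methyl member's run backwards.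

On going from electronic energy to free energy the reaction energy of the (trimethylsilyl)methyl member shifts by -17.1 kcal/mol, the one of the 3,5-difluorophenyl member by -15.9 kcal/mol: the difference goes from +1.9 kcal/mol to +3.1 kcal/mol, a change of 1.2 kcal/mol.

From 157 reactions of this class 202 pairs were formed and counted: a reaction energy shifts by 15.3 kcal/mol in the median, a difference by 0.3 kcal/mol (sizes only); eight in ten differences change by 1.3 kcal/mol at most; 108 pairs can be ranked in electronic energy, and in free energy the ranking is unchanged in 94, reversed in none and lost, as too close, in 14; this pair is part of that count.

Looking ahead to the next pair of this class, take the difference in free energy to be its value in electronic energy: within 1.3 kcal/mol of that value eight times out of ten; the ranking is kept in 94 of 108 ranked pairs; the 0.3 kcal/mol of a difference compares with 15.3 kcal/mol for a reaction energy on its own: at least double; the 1.3 kcal/mol reflects how the differences scatter, not how accurate the harmonic treatment is.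

The rule, applied to this pair, misses by 1.2 kcal/mol, within the 1.3 kcal/mol allowed; the ranking is the same both times: the (trimethylsilyl)methyl member lies lower in electronic energy and in free energy.

How often such an estimate holds was counted on some computed cases of the class; for further cases it may hold less often.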